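Given `C[C:8]#[N+:9][O-:7].CC(=O)C1=CC(=O)[CH:2]=[CH:3]C1=O>>CC(=O)C1=CC(=O)[C@@H:2]2[O:7][N:9]=[C:8](C)[C@@H:3]2C1=O`, which bonds change in this step, and how high is its barrier in each setting of the calculation?

Two bonds have to be made: C8-C3 forms and O7-C2 forms. No bond breaks as drawn. C8-N9 drops to a double bond from the triple bond of the reactant, and C3-C2 drops to a single bond. N9-O7 stands single on both sides of the arrow as drawn.

These changes can be read off the two reactants. One of them, `C[C:8]#[N+:9][O-:7]`, is a nitrile oxide: a chain of three atoms in which C8 carries a methyl group and a triple bond to N9, N9 bears a formal positive charge, and O7 at the far end bears a formal negative charge. The other, `CC(=O)C1=CC(=O)[CH:2]=[CH:3]C1=O`, is a quinone: a six-membered carbon ring with two ring carbonyl groups and two ring double bonds. One of those double bonds carries an acetyl group on one of its carbons. The other is C3-C2, with one hydrogen on each carbon, and this is the bond that reacts. Each of C2 and C3 stands next to a ring carbonyl carbon, and the carbonyl beside C3 is the one bonded to the acetyl-bearing ring carbon.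

The two ends of the chain, C8 and O7, meet the two ends of that double bond, with C8 joining C3 and O7 joining C2. At the saddle point C8, N9, O7, C2 and C3 form a ring of five atoms. In the product the formal charges are gone, the methyl group is still on C8, and C2 and C3 each hold one hydrogen and four single bonds. The acetyl group, both ring carbonyl groups and the other ring double bond stand as they did in the reactant.

Each number in a solvent rests on single points at the gas-phase geometries, in electronic energy at B3LYP-D3(BJ)/def2-SVP, and is set against the gas phase; the barrier is counted from the complex of the two partners; up to 0.5 kcal/mol counts as about the same.

The calculation finds a barrier of 13.8 kcal/mol in the gas phase.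

The conductor-like model raises the barrier by 0.4 kcal/mol in acetonitrile and raises it by 0.2 kcal/mol in toluene: both count as about the same as in the gas phase.

SMD raises the barrier by 0.5 kcal/mol in acetonitrile and raises it by 0.6 kcal/mol in toluene: the first counts as about the same as in the gas phase.

For each solvent the two continuum models, the conductor-like one and SMD, give barriers within 0.5 kcal/mol of each other.

Charges are IAO charges.

The labelled atoms are C8, N9 and O7 of the nitrile oxide chain and C2 and C3 of the quinone ring: C8-C3 forms, O7-C2 forms, C8-N9 drops to a double bond, C3-C2 drops to a single bond, and N9-O7 joins the two chain atoms as a single bond as drawn.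

Signs aside, the labelled atoms bear 0.11 e less charge at the transition state than at the reactant end of the path.

In every 100 steps computed alike whose labelled atoms bear over 0.10 e less charge, signs aside, at the transition state, acetonitrile in the conductor-like model lowers the barrier in 31, raises it in 32 and leaves it about the same in 37: this step belongs to the 37 with about the same barrier; in SMD acetonitrile leaves this step's barrier about the same.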